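Student: If someone sees only the drawn structures of this hydrogen shift, how close can they come to the barrier and to the geometry at the top?

Begin with what the forecaster could see. It had the reactant `[CH:8](/[C-:5]=[NH2+:1])=[N:7]/[NH2:3]`, the product `[NH:7]([C:8]#[C:5][NH2:1])[NH2:3]`, the list of bonds that change, and the method that was to be used. It had no energy, no length and no bond order from the calculation.

The drawings alone tell this. H8 sits on C8 in the reactant and on N7 in the product. C8 and N7 are neighbours, joined to each other on both sides of the arrow. C8-H8 breaks and N7-H8 forms, so the hydrogen moves from one atom to the atom next to it. At the top of the path H8, C8 and N7 make a ring of three atoms. C5 carries a formal negative charge and N1 a formal positive charge in the reactant, and the product is drawn with no formal charges. C8-C5 is drawn single in the reactant and triple in the product, while C5-N1 and N7-C8 each go from double to single.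

Now the reasoning. The forecaster reasoned that a hydrogen bridging two atoms already bonded to each other would be costly to move. It thought that the carbon-hydrogen bond to be given up should be a strong one. The forecaster argued that the neighbouring groups would ease the shift, and that the pair on C5 should build the new multiple bond to C8 as the hydrogen leaves. The forecaster pictured the electrons between C8 and N7 ending as a lone pair on N7. It reasoned that the vanishing of the formal charges should help the step along, and that the barrier should therefore stay below that of an unassisted shift of this kind. For the geometry, the forecaster expected the hydrogen roughly midway between the two atoms. It guessed a central transition state.

Then the calculation, starting with the geometry. In the reactant the optimised structure has C8-H8 measuring 1.11 Å at the reactant end of the path. At the saddle point the same bond appears as C8-H8 measuring 1.29 Å at the transition state. The forecast of 1.30 Å for C8-H8 was 0.01 Å too long, which counts as a hit. The other bond to the hydrogen comes out as N7-H8 measuring 1.33 Å, and on that distance the forecast of 1.35 Å for N7-H8 was 0.02 Å too long, which counts as a hit. In the product the structure shows N7-H8 measuring 1.01 Å at the product end of the path. The saddle point has a single imaginary frequency of 1666i cm-1.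

How far have the two bonds come in electronic terms? A word on definitions is needed here: the bond orders are of Wiberg's kind, in the IAO basis and the charges are IAO charges, at B3LYP-D3(BJ)/def2-SVP. The hydrogen is held by C8-H8 with a bond order of 0.43 at the transition state and N7-H8 with a bond order of 0.41. On average the two forming and breaking bonds stand at 49% of their change in bond order. Regarding the place of the saddle point along the path, the blind forecast that the transition state would be central holds: the saddle point is central. The carbon chain beside the ring takes part as well, with C8-C5 with a bond order of 1.87 at the transition state, and so does N7-C8 within the ring, with a bond order of 1.30. Along the path the bonds change in one stage.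

The hydrogen itself carries 0.09 e on H8 at the reactant end of the path and 0.25 e on H8 at the transition state.

What remains is the height of the climb. For the energies, the level is ωB97M-V/def2-TZVP//B3LYP-D3(BJ)/def2-SVP in the gas phase and the energies are given in electronic energy, unless something else is named; a barrier is counted from the minimum at the reactant end of the path. The two ends of the path are separated by a 4.3 kcal/mol reaction energy in electronic energy between the minima at the two ends of the path at ωB97M-V/def2-TZVP//B3LYP-D3(BJ)/def2-SVP in the gas phase. With a second functional the climb comes out as a barrier of 63.4 kcal/mol in electronic energy above the minimum at the reactant end of the path at M06-2X/def2-TZVP//B3LYP-D3(BJ)/def2-SVP in the gas phase. The reference method yields a barrier of 64.4 kcal/mol in electronic energy above the minimum at the reactant end of the path at ωB97M-V/def2-TZVP//B3LYP-D3(BJ)/def2-SVP in the gas phase. The blind forecast of 41.0 kcal/mol for the barrier in electronic energy above the minimum at the reactant end of the path at ωB97M-V/def2-TZVP//B3LYP-D3(BJ)/def2-SVP in the gas phase was 23.4 kcal/mol too low.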